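`[CH2:8]=[CH:7][CH:9]=[CH2:2].C1CC1[CH:5]=[O:6]>>C1CC1[C@@H:5]1[CH2:8][CH:7]=[CH:9][CH2:2][O:6]1`

`O=[N+]([O-])/[CH:8]=[CH:7]/[CH:9]=[CH2:2].C1CC1[CH:5]=[O:6]>>O=[N+]([O-])[C@@H:8]1[CH:7]=[CH:9][CH2:2][O:6][C@@H:5]1C1CC1`

Read from left to right, both reactions drawn here are of one class: each is a hetero-Diels-Alder reaction of a diene with a heterodienophile.

The aldehyde is the same in the hydrogen member and in the nitro member: cyclopropanecarbaldehyde, whose carbonyl carbon C5 carries a three-membered carbon ring and is double-bonded to O6. The same four-carbon chain, C8, C7, C9 and C2, serves as the diene in each, with double bonds C8-C7 and C9-C2 joined through the single bond C7-C9. Two bonds form in both reactions, C8-C5 and C2-O6. C5-O6 drops to a single bond, C8-C7 and C9-C2 each drop to a single bond, and C7-C9 rises to a double bond. The one group that is changed stands on C8: a hydrogen atom in the hydrogen member, whose diene is butadiene, and a nitro group in the nitro member, with a formal positive charge on its nitrogen and a formal negative charge on one of its oxygens. The changed group therefore sits directly on an atom that acquires a new bond. Both products are six-membered rings of five carbons and one oxygen, with the cyclopropyl group on C5. The product of the nitro member carries the nitro group on C8, the ring atom bonded to C5, and is drawn with stereocentres at both C5 and C8.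

Which barrier is the lower is said only for gaps over 1.0 kcal/mol; one set of geometries, from B3LYP-D3(BJ)/def2-SVP, serves both levels; the zero of both barriers is the separated molecules; every barrier below is an electronic energy in the gas phase. For the hydrogen member the barrier at B3LYP-D3(BJ)/def2-SVP is 24.4 kcal/mol, for the nitro member it is 20.0 kcal/mol: the nitro member has the lower one, by 4.4 kcal/mol. The hydrogen member comes to a barrier of 27.5 kcal/mol at B3LYP-D3(BJ)/def2-TZVP, the nitro member to one of 24.5 kcal/mol, a gap of 3.0 kcal/mol with the nitro member as the lower. Going from B3LYP-D3(BJ)/def2-SVP to B3LYP-D3(BJ)/def2-TZVP, the barrier of the hydrogen member moves by +3.1 kcal/mol, that of the nitro member by +4.5 kcal/mol; with its sign, as the nitro member's barrier less the hydrogen member's, the gap reads -4.4 kcal/mol and then -3.0 kcal/mol: a move of 1.4 kcal/mol. Among 509 counted pairs that 516 reactions of the class form, the median size of a barrier's move is 3.8 kcal/mol, that of a gap's move 0.3 kcal/mol; 0.9 kcal/mol or less holds for eight of ten gaps; where the gap is called at B3LYP-D3(BJ)/def2-SVP, in 357 pairs, the order holds at B3LYP-D3(BJ)/def2-TZVP in 334, turns in 1 and is too close to call in 22; this pair is one of those counted. When a further pair of the class is taken up, the gap at B3LYP-D3(BJ)/def2-TZVP is usually found within 0.9 kcal/mol of the gap at B3LYP-D3(BJ)/def2-SVP; a barrier by itself moves by 3.8 kcal/mol in the median, at least twice as far as a gap (0.3 kcal/mol); these numbers are on the change of level alone, not on how true either level is. This pair's own move of the gap, 1.4 kcal/mol, lies beyond the 0.9 kcal/mol of eight in ten; the order of the two holds, with the nitro member the lower at B3LYP-D3(BJ)/def2-SVP as at B3LYP-D3(BJ)/def2-TZVP.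

How often such an estimate holds was counted on some computed cases of the class; for further cases it may hold less often.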